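`CC/[N:8]=[C:6](\C)[O:1][C:4](=O)c1ccc(C(F)(F)F)cc1`

C4 is a carbonyl carbon that carries a phenyl ring with a trifluoromethyl group in the para position, and a single bond joins it to O1. O1 sits on C6, which also bears a methyl group and is double-bonded to N8. N8 carries an ethyl group. The reaction as drawn is `CC/[N:8]=[C:6](\C)[O:1][C:4](=O)c1ccc(C(F)(F)F)cc1>>CC[N:8]([C:6](C)=[O:1])[C:4](=O)c1ccc(C(F)(F)F)cc1`. As drawn, from left to right, this step is a Mumm rearrangement. The acyl group on C4 passes from O1 to N8: N8-C4 forms and O1-C4 breaks. C6-O1 rises to a double bond, and C6-N8 drops to a single bond. The product therefore has an ethyl group and two carbonyl carbons, C4 and C6, on N8.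

The saddle point and the minima on both sides were optimised at B3LYP-D3(BJ)/def2-SVP, and every other level here is a single point on those geometries. How high is the barrier to this transfer of the acyl group? How far does that number differ from level to level? What does the reaction energy come to at each level? For the energies that follow, unless something else is named, barriers are counted from the reactant at its lowest located minimum and given in electronic energy, in the gas phase, at B3LYP-D3(BJ)/def2-SVP.

The shifts come ahead of the barriers, one level at a time. For the opening single point, with B3LYP-D3(BJ)/def2-SVP as the reference, B3LYP/def2-SVP//B3LYP-D3(BJ)/def2-SVP gives a barrier, counted from the reactant at its lowest located minimum, that is 1.3 kcal/mol higher, in electronic energy in the gas phase. The next two levels share one name and differ in basis set. For the opening member of this pair, with B3LYP-D3(BJ)/def2-SVP as the reference, ωB97X-D/def2-SVP//B3LYP-D3(BJ)/def2-SVP moves the barrier, counted from the reactant at its lowest located minimum, by no more than 0.5 kcal/mol, in electronic energy in the gas phase: the two values count as about the same. For its second member, with B3LYP-D3(BJ)/def2-SVP as the reference, ωB97X-D/def2-TZVP//B3LYP-D3(BJ)/def2-SVP moves the barrier, counted from the reactant at its lowest located minimum, by no more than 0.6 kcal/mol, in electronic energy in the gas phase: the two values count as about the same. A further single point brings another name, and here with B3LYP-D3(BJ)/def2-SVP as the reference, ωB97M-V/def2-TZVP//B3LYP-D3(BJ)/def2-SVP moves the barrier, counted from the reactant at its lowest located minimum, by no more than 0.9 kcal/mol, in electronic energy in the gas phase: the two values count as about the same. The series closes with one more level, where with B3LYP-D3(BJ)/def2-SVP as the reference, M06-2X/6-31G(d)//B3LYP-D3(BJ)/def2-SVP gives a barrier, counted from the reactant at its lowest located minimum, that is 4.1 kcal/mol higher, in electronic energy in the gas phase.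

What, then, are the barriers themselves? The transfer of the acyl group from O1 to N8 starts from a barrier of 20.4 kcal/mol above the reactant at its lowest located minimum, in electronic energy at B3LYP-D3(BJ)/def2-SVP in the gas phase. In the same order of levels, the calculation continues with a barrier of 21.7 kcal/mol above the reactant at its lowest located minimum, in electronic energy at B3LYP/def2-SVP//B3LYP-D3(BJ)/def2-SVP in the gas phase. Next comes a barrier of 20.9 kcal/mol above the reactant at its lowest located minimum, in electronic energy at ωB97X-D/def2-SVP//B3LYP-D3(BJ)/def2-SVP in the gas phase. The partner of that level has a barrier of 21.0 kcal/mol above the reactant at its lowest located minimum, in electronic energy at ωB97X-D/def2-TZVP//B3LYP-D3(BJ)/def2-SVP in the gas phase. The series goes on to a barrier of 21.3 kcal/mol above the reactant at its lowest located minimum, in electronic energy at ωB97M-V/def2-TZVP//B3LYP-D3(BJ)/def2-SVP in the gas phase. It ends with a barrier of 24.5 kcal/mol above the reactant at its lowest located minimum, in electronic energy at M06-2X/6-31G(d)//B3LYP-D3(BJ)/def2-SVP in the gas phase.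

On the far side of the saddle point stands the product, with its two carbonyl carbons on N8. For this step the optimised structures have a reaction energy that comes to -14.5 kcal/mol between the reactant and the product, each at its lowest located minimum, in electronic energy at B3LYP-D3(BJ)/def2-SVP in the gas phase. The single points, in the same order, open with a reaction energy that comes to -11.1 kcal/mol between the reactant and the product, each at its lowest located minimum, in electronic energy at B3LYP/def2-SVP//B3LYP-D3(BJ)/def2-SVP in the gas phase. Next stands a reaction energy that comes to -15.5 kcal/mol between the reactant and the product, each at its lowest located minimum, in electronic energy at ωB97X-D/def2-SVP//B3LYP-D3(BJ)/def2-SVP in the gas phase. Then comes a reaction energy that comes to -13.7 kcal/mol between the reactant and the product, each at its lowest located minimum, in electronic energy at ωB97X-D/def2-TZVP//B3LYP-D3(BJ)/def2-SVP in the gas phase. The step also has a reaction energy that comes to -12.9 kcal/mol between the reactant and the product, each at its lowest located minimum, in electronic energy at ωB97M-V/def2-TZVP//B3LYP-D3(BJ)/def2-SVP in the gas phase. The closing entry is a reaction energy that comes to -12.3 kcal/mol between the reactant and the product, each at its lowest located minimum, in electronic energy at M06-2X/6-31G(d)//B3LYP-D3(BJ)/def2-SVP in the gas phase.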